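`C/[N:8]=[N+:7](\C)[N-:6]c1c(F)c(F)c(F)c(F)c1F.Br[C:9]#[CH:3]`

Methyl groups sit on N8 and N7 and a pentafluorophenyl group sits on N6 of the azimine `C/[N:8]=[N+:7](\C)[N-:6]c1c(F)c(F)c(F)c(F)c1F`, an open chain of three nitrogens. The partner `Br[C:9]#[CH:3]` is a terminal alkyne whose triple bond runs between C9, which bears a bromine, and C3, which bears a hydrogen. The reaction as drawn is `C/[N:8]=[N+:7](\C)[N-:6]c1c(F)c(F)c(F)c(F)c1F.Br[C:9]#[CH:3]>>C[N:8]1[N:7](C)[N:6](c2c(F)c(F)c(F)c(F)c2F)[CH:3]=[C:9]1Br`. As drawn, from left to right, this step is a 1,3-dipolar cycloaddition of an azimine to an alkyne. The drawing of the azimine places a formal positive charge on N7 and a formal negative charge on N6, and a double bond joins N8 to N7. Two bonds form, each between an end of the nitrogen chain and an end of the alkyne: N8-C9 joins the methyl-bearing nitrogen to the bromine-bearing carbon, and N6-C3 joins the aryl-bearing nitrogen to the hydrogen-bearing carbon. N8-N7 drops to a single bond. C9-C3 drops from a triple to a double bond. The product `CN1C(Br)=CN(c2c(F)c(F)c(F)c(F)c2F)N1C` is a five-membered ring of three adjacent nitrogens and two carbons, and its drawing carries no formal charges. Barriers are heights above the separated molecules; every structure stays as optimised in the gas phase; a solvent model changes the energy alone; all barriers rest on electronic energies from B3LYP-D3(BJ)/def2-SVP. This step's barrier is 9.0 kcal/mol in the gas phase and 11.1 kcal/mol in a conductor-like polarizable continuum model of toluene; that makes a shift of +2.1 kcal/mol. Among the steps counted for the class, 406 in all, this change of medium moves the barrier by +2.0 kcal/mol in the median; +0.8 kcal/mol to +3.3 kcal/mol covers eight of ten steps; this step belongs to those counted and lies within that span. Turning to a further step of this class, the barrier in the gas phase plus 2.0 kcal/mol serves as the estimate of the one in the conductor-like model of toluene, the margin being 1.3 kcal/mol, the farthest that the span runs from its median; the margin takes up the spread of the shift: how near a continuum model comes to a real solvent is another matter; at 1.3 kcal/mol the margin is over half of the median's 2.0 kcal/mol: the rule says which way the barrier shifts rather than how far. Worked through for this step, 9.0 kcal/mol plus 2.0 kcal/mol equals 11.0 kcal/mol; the barrier computed in the conductor-like model of toluene is 11.1 kcal/mol; the gap, 0.1 kcal/mol, lies inside the margin; the barrier in the gas phase, left as it is, lies 2.1 kcal/mol from the value computed in the conductor-like model of toluene.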